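Look at the groups on the reacting atoms in `CC(C)C[C:7](/[CH:8]=[C:1](/C)[O:2][SiH3:4])=[O:5]>>CC(C)C/[C:7](=[CH:8]/[C:1](C)=[O:2])[O:5][SiH3:4]`. The step drawn here, read from left to right, is a 1,5-shift of a silyl group between the two oxygens of a silyl enol ether of a 1,3-dicarbonyl compound. What sits at the left-hand end of the molecule? C1 carries a methyl group and the oxygen O2, and O2 carries the silyl group: the silicon Si4 with three hydrogens on it. C1 is doubly bonded to C8. And C8? It carries one hydrogen and a single bond to C7. What sits at the other end? C7 carries the ketone oxygen O5, doubly bonded, and an isobutyl group: a methylene group attached to a carbon with two methyl groups. You therefore have a chain of five atoms, O2, C1, C8, C7 and O5, with Si4 on one end and an oxygen with no silicon on the other. Are there formal charges to keep track of? There are none on either side of the arrow.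

Which bonds change? Silicon exchanges one oxygen for the other: O5-Si4 forms and O2-Si4 breaks. What happens along the chain? C7-C8 rises to a double bond and C1-O2 rises to a double bond, while O5-C7 drops to a single bond and C8-C1 drops to a single bond. Which groups take no part? The methyl group on C1, the isobutyl group on C7, the hydrogen on C8 and the three hydrogens on Si4 keep their bonds as drawn. New in `C[C:1](=[O:2])/[CH:8]=[C:7](/CC(C)C)[O:5][SiH3:4]` are the silyl group on O5 and a ketone at C1, and C7 now bears O5, the isobutyl group and the double bond to C8.

Counted from the reactant at its lowest located minimum; in this class one molecule passes through the saddle point; all at B3LYP-D3(BJ)/def2-SVP, geometries and harmonic frequencies too, as an ideal gas at 298.15 K and 1 atm. From electronic to Gibbs free energy a barrier adds three changes: zero-point energy, thermal enthalpy, and entropy times minus the temperature. The barrier goes from 5.1 kcal/mol in electronic energy to 5.5 kcal/mol in free energy: by +0.4 kcal/mol. The entropy term alone comes to +0.8 kcal/mol: a single molecule keeps its translation and nearly all its rotation on the way to the saddle point. Over 106 counted reactions of the class: a median of +1.2 kcal/mol, +0.4 kcal/mol to +2.2 kcal/mol for four in five; here it lies at the lower end of that range. Adding 1.2 kcal/mol to the electronic barrier of each of these reactions gave the one in free energy to within 1.0 kcal/mol in at least four cases in five: the margin to keep. Here: 5.1 kcal/mol plus 1.2 kcal/mol makes 6.3 kcal/mol, against 5.5 kcal/mol computed: 0.8 kcal/mol apart, inside the margin.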